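I take the step as drawn: `[CH2:6]1C2(SCCS2)C[C@@H](C(OC)=O)N1S(=O)(=O)c1ccccc1.c1cccc2C(=O)[N:5]([O:4])C(=O)c12>>C12(SCCS2)C[C@H](N([CH:6]1)S(=O)(c1ccccc1)=O)C(OC)=O.[OH:4][N:5]1C(c2ccccc2C1=O)=O`. First the forecaster reasoned that the nitrogen lone pair could stabilise a developing radical at C6. But it reasoned that the sulfonyl group would reduce this help. It argued that the same group would make the carbon less hydridic, which would be unfavourable for an electrophilic oxygen radical. The forecaster expected the dithioketal to add some stabilisation at the radical centre, and it judged that the group's inductive pull would work slightly against the step. The ester group should be too remote to matter much. The forecaster concluded that these effects would set the barrier. The forecaster expected the new oxygen-hydrogen bond to be somewhat weaker than the carbon-hydrogen bond lost. It reasoned that the transition state should therefore be slightly late. H6 should stand somewhat closer to O4 than to C6. The forecaster concluded that both lengths at the transition state should come from this picture.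

Now I leave the forecast and commit to what the structures show. C6 is bonded to the sulfonamide nitrogen and to the spiro carbon of the dithiolane ring. C6-H6 breaks and H6-O4 forms. O4 is the radical oxygen on the imide nitrogen N5. The product has a radical at C6 and a hydroxy group on N5.

Read left to right, the step is a hydrogen atom transfer to the phthalimide N-oxyl radical.

I need an energy next. Barriers are counted from the two partners' complex, in gas-phase electronic energy. The origin of the geometries and energies is OrbMol v2 (a neural network potential). The potential stands in for ωB97M-V/def2-TZVPD. A small network taught on like steps at the potential's target DFT level adjusted the electronic energies and left the geometries unchanged.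

I commit to the height of the step, which comes out as a 19.7 kcal/mol barrier. The blind forecast of 16.0 kcal/mol for the barrier lies 3.7 kcal/mol under the calculated value. Only one starting arrangement and conformer of the partners was followed.

Next I weigh the two sides against each other and write down an energy change of 3.9 kcal/mol from start to end of the path, the products lying together as one complex.

Now the geometry. Three lengths describe the tie between the radical oxygen and the imide nitrogen: N5-O4 measuring 1.25 Å in the path's first minimum, N5-O4 measuring 1.32 Å at the saddle and N5-O4 measuring 1.36 Å at the end of the path.

On the carbon side I find C6-H6 of length 1.09 Å at the reactant end of the path and C6-H6 measuring 1.31 Å at the transition state. The guess of 1.33 Å for C6-H6 is 0.02 Å longer than the calculated value.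

On the oxygen side I have H6-O4 of length 0.98 Å at the path's product end and H6-O4 measuring 1.25 Å at the saddle point. The forecast of 1.19 Å for H6-O4 is 0.06 Å shorter than the calculated value. Zero-point energy is not part of the electronic energies, while a hydrogen moves in this step. The drawing leaves out a hydrogen bond from the former H6 to a sulfonyl oxygen (three bonds from C6), present at the end.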